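Student: How would somebody who sees only the two drawn structures size up this hydrogen shift, and what does the calculation say afterwards?

Tutor: The forecaster thought at once of a hydrogen hopping from one carbon to its neighbour. Let me set out the structures before we go through that reasoning. The reactant is `O[CH2:6][C-:9]=[NH2+:8]` and the product is `O/[CH:6]=[CH:9]\[NH2:8]`. In the reactant, C6 carries a hydroxyl group and H6. Its neighbour C9 is drawn with a negative formal charge and a double bond to N8, which is drawn with a positive formal charge. In the product both formal charges are gone. The C6-H6 bond breaks. The C9-H6 bond forms. The drawing also shows that N8-C9 drops to a single bond and that C6-C9 rises to a double bond. The three reacting atoms C6, H6 and C9 make up a ring of three at the transition state.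

Now the reasoning. The forecaster pictured the reactant as a carbene with an amino group on the divalent carbon. It reasoned that the nitrogen lone pair would fill the vacant orbital on C9. The forecaster held that this filling should make C9 a poorer taker of the migrating hydrogen. It reasoned that H6 would travel with its bonding pair, so that C6 would develop positive character on the way. The hydroxyl oxygen on C6 was expected to steady that positive character in part. The forecaster judged the effect of the amino group to outweigh the help from the hydroxyl group, and it expected the barrier to stand above that of a carbene bearing only an alkyl group, yet within reach.

On the look of the saddle point the chain of thought was short. The forecaster reasoned that the product would gain a full carbon-carbon double bond and shed the divalent centre, so that the step should release much energy. From that release it expected an early transition state. The breaking bond to C6 was expected to be only moderately stretched, while the forming bond to C9 should still be long.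

Then comes the calculation, geometry before energy. As for the course of the reaction, the path has a single stage. At its top the calculation gives a single imaginary frequency of 1303i cm-1. In the triangle itself, C9-H6 at the transition state, 1.34 Å, and C6-H6, 1.36 Å, are about the same. For reference, the calculation gives C6-H6 measuring 1.11 Å at the reactant end of the path, and it gives C9-H6 measuring 1.09 Å at the product end of the path.

How far have the bonds changed at that point? A word on definitions is needed here: the charges are IAO charges and the bond orders are of Wiberg's kind, in the IAO basis, at B3LYP-D3(BJ)/def2-SVP. The calculation finds a bond order of 0.44 for C9-H6 at the transition state and a bond order of 0.44 for C6-H6. Counted as progress, the two forming and breaking bonds have made 49% of their change in bond order on average. The two bonds of the backbone show a bond order of 1.33 for N8-C9 and a bond order of 1.40 for C6-C9.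

What about the positive character at the carbon that gives up the hydrogen? The calculation assigns C6 with a charge of -0.06 e at the reactant end of the path and C6 with a charge of 0.00 e at the transition state. For the migrating atom it gives H6 with a charge of 0.13 e at the reactant end of the path and H6 with a charge of 0.17 e at the transition state.

Now the energies, and the convention for them: the level is ωB97M-V/def2-TZVP//B3LYP-D3(BJ)/def2-SVP in the gas phase and the energies are given in electronic energy, unless something else is named; a barrier is counted from the minimum at the reactant end of the path. The calculation gives a barrier of 25.3 kcal/mol in electronic energy above the minimum at the reactant end of the path at ωB97M-V/def2-TZVP//B3LYP-D3(BJ)/def2-SVP in the gas phase. For the step from end to end it gives a reaction energy of -28.5 kcal/mol in electronic energy between the minima at the two ends of the path at ωB97M-V/def2-TZVP//B3LYP-D3(BJ)/def2-SVP in the gas phase.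

That leaves the verdicts, item by item. On the height of the climb, the blind forecast of 25.0 kcal/mol for the barrier in electronic energy above the minimum at the reactant end of the path at ωB97M-V/def2-TZVP//B3LYP-D3(BJ)/def2-SVP in the gas phase came out 0.3 kcal/mol too low, which counts as a hit. On the forming bond, the blind forecast of 1.40 Å for C9-H6 at the transition state came out 0.06 Å too long, which counts as a hit. On the breaking bond, the forecast of 1.28 Å for C6-H6 came out 0.08 Å too short, which counts as a hit. On the position of the saddle point along the path, the blind forecast that the transition state would be early does not hold: this is a central transition state.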